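`CC(C)(C)[C:2]#[N+:6][CH2-:9].CS[C:1]#[CH:8]>>CS[C:1]1=[CH:8][CH2:9][N:6]=[C:2]1C(C)(C)C`

`c1ccc([C:2]#[N+:6][CH2-:9])cc1.CS[C:1]#[CH:8]>>CS[C:1]1=[CH:8][CH2:9][N:6]=[C:2]1c1ccccc1`

The pair shown is made of two reactions of a single class: each time, from left to right as drawn, a 1,3-dipolar cycloaddition of a nitrile ylide to an alkyne.

Note to self, what stays the same in both: the alkyne, with its methylthio group on C1 and a hydrogen on C8, is one and the same molecule in the tert-butyl member and in the phenyl member. The other molecule on each left-hand side is a nitrile ylide, a chain of carbon, nitrogen and carbon: C2 at one end, N6 in the middle with a formal plus charge, and the methylene carbon C9 at the other end with a formal minus charge. Each right-hand side is a single molecule with no formal charges, a ring of five atoms running C1, C8, C9, N6, C2. Two bonds are new on the right: C2-C1 forms and C9-C8 forms. C1-C8, a triple bond on the left, is a double bond on the right, and the carbon-nitrogen triple bond of the ylide is drawn as a double bond there. No link between two atoms is gone altogether. The one group that changes stands on C2: tert-butyl in the tert-butyl member, phenyl in the phenyl member. On both sides of both reactions it is bonded directly to C2, an atom whose bonds change.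

The same structures, those optimised at B3LYP-D3(BJ)/def2-SVP, are used at both levels; the four reaction energies are electronic energies, computed for the gas phase; lower means further towards the negative; at 1.0 kcal/mol or less apart, two reaction energies are too close to call; both reaction energies are defined alike: the difference between the separate, relaxed molecules of the two sides, with the left-hand side subtracted.

For the reaction energy at B3LYP/def2-SVP the calculation returns -86.3 kcal/mol for the tert-butyl member and -85.8 kcal/mol for the phenyl member; with a difference of 0.5 kcal/mol no lower member is named.

At B3LYP-D3(BJ)/def2-SVP the reaction energy of the tert-butyl member is -95.3 kcal/mol and that of the phenyl member -94.1 kcal/mol, so that the tert-butyl member lies 1.2 kcal/mol lower.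

The difference, the phenyl member's reaction energy less the tert-butyl member's, is itself a reaction energy: that of a formal exchange, the phenyl member's reaction run forwards and the tert-butyl member's run backwards.

On going from B3LYP/def2-SVP to B3LYP-D3(BJ)/def2-SVP the reaction energy of the tert-butyl member shifts by -9.0 kcal/mol, the one of the phenyl member by -8.3 kcal/mol; the difference between the two changes by 0.7 kcal/mol, from +0.5 kcal/mol to +1.2 kcal/mol.

Within the class (330 counted pairs from 305 reactions), a pair's difference changes by a median of 0.7 kcal/mol, against 7.0 kcal/mol for a reaction energy alone, both as sizes; in eight pairs out of ten the change is 1.4 kcal/mol or less; of 218 pairs with a lower member at B3LYP/def2-SVP, that member is still the lower at B3LYP-D3(BJ)/def2-SVP in 161, the other one in 1, and the call is too close in 56; the pairs counted for the class include this pair.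

If a pair is a new one of this class, no correction is applied: the difference at B3LYP/def2-SVP is taken over at B3LYP-D3(BJ)/def2-SVP, and eight times out of ten that misses by 1.4 kcal/mol or less; in 161 of the 218 ranked pairs the lower member stays the same; for a single reaction energy the median shift is 7.0 kcal/mol: at least twice a difference's 0.7 kcal/mol; what is measured is the change of level, not the error of either level.

In this pair the difference changes by 0.7 kcal/mol, within the rule's 1.4 kcal/mol; the call is too close at B3LYP/def2-SVP; at B3LYP-D3(BJ)/def2-SVP the lower reaction energy belongs to the tert-butyl member.

How often such an estimate holds was counted on some computed cases of the class; for further cases it may hold less often.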